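Two bonds have to be made in `C/[N:4]=[N+:1](\C)[N-:3]C1CC1.CO[CH:6]=[CH2:8]>>CO[C@H:6]1[N:4](C)[N:1](C)[N:3](C2CC2)[CH2:8]1`: N4-C6 and N3-C8. No bond is drawn as lost outright, but N4-N1 drops to a single bond, and C6-C8 drops to a single bond. As drawn, from left to right, this step is a 1,3-dipolar cycloaddition of an azimine to an alkene.

Which atoms meet which? In the first molecule, N4 carries a methyl group, N1 carries a methyl group and the formal positive charge, and N3 carries the cyclopropyl group and the formal negative charge. In the second, C6 bears the methoxy group and C8 is the methylene end. N4 joins the methoxy-bearing carbon, and N3 joins the methylene end. The drawn product has a ring of five atoms: C6, N4, N1, N3 and C8.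

Where do the structures of the path come from? The saddle point and the minima on both sides were optimised at B3LYP-D3(BJ)/def2-SVP, and every other level named below is a single point on those geometries. At the saddle point the reacting atoms form a ring of five atoms, and its shape is exo, with methoxy as the reference group.

How high is the barrier at the geometry's own level? Here the level is B3LYP-D3(BJ)/def2-SVP in the gas phase, energies are told in electronic energy and a barrier is measured from the separated molecules, save where something else is named. The calculation gives the step a 6.6 kcal/mol barrier at B3LYP-D3(BJ)/def2-SVP in the gas phase, in electronic energy, above the separated molecules. The whole step comes out with a reaction energy of -43.2 kcal/mol at B3LYP-D3(BJ)/def2-SVP in the gas phase, in electronic energy, between the separate, relaxed molecules of the two sides.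

What does B3LYP-D3(BJ)/def2-TZVP give on these structures? Computed there, the step has a 12.3 kcal/mol barrier at B3LYP-D3(BJ)/def2-TZVP//B3LYP-D3(BJ)/def2-SVP in the gas phase, in electronic energy, above the separated molecules. For the whole step, the figure is a reaction energy of -34.0 kcal/mol at B3LYP-D3(BJ)/def2-TZVP//B3LYP-D3(BJ)/def2-SVP in the gas phase, in electronic energy, between the separate, relaxed molecules of the two sides. With B3LYP-D3(BJ)/def2-SVP as the reference, B3LYP-D3(BJ)/def2-TZVP//B3LYP-D3(BJ)/def2-SVP gives a barrier, counted from the separated molecules, that is 5.7 kcal/mol higher, in electronic energy in the gas phase.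

Which numbers belong to M06-2X/6-311+G(d,p)? The saddle point now stands at a 9.3 kcal/mol barrier at M06-2X/6-311+G(d,p)//B3LYP-D3(BJ)/def2-SVP in the gas phase, in electronic energy, above the separated molecules. Between the two sides lies a reaction energy of -48.5 kcal/mol at M06-2X/6-311+G(d,p)//B3LYP-D3(BJ)/def2-SVP in the gas phase, in electronic energy, between the separate, relaxed molecules of the two sides. With B3LYP-D3(BJ)/def2-SVP as the reference, M06-2X/6-311+G(d,p)//B3LYP-D3(BJ)/def2-SVP gives a barrier, counted from the separated molecules, that is 2.7 kcal/mol higher, in electronic energy in the gas phase.

And M06-2X/def2-TZVP, the last level to ask? Its single points give the step a 12.4 kcal/mol barrier at M06-2X/def2-TZVP//B3LYP-D3(BJ)/def2-SVP in the gas phase, in electronic energy, above the separated molecules. The two sides are separated by a reaction energy of -45.0 kcal/mol at M06-2X/def2-TZVP//B3LYP-D3(BJ)/def2-SVP in the gas phase, in electronic energy, between the separate, relaxed molecules of the two sides. With B3LYP-D3(BJ)/def2-SVP as the reference, M06-2X/def2-TZVP//B3LYP-D3(BJ)/def2-SVP gives a barrier, counted from the separated molecules, that is 5.8 kcal/mol higher, in electronic energy in the gas phase.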